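Look at what sits on the reacting atoms in this reaction: `C[c:10]1[n:5][cH:7][cH:3][n:1][n:4]1.CS[C:9](C)=[CH2:8]>>CS[C@@:9]1(C)[C@:10]2(C)[N:5]=[CH:7][C@@H:3]([N:1]=[N:4]2)[CH2:8]1`. In the six-membered ring, C10 carries a methyl group and stands between N4 and N5. Across the ring, C3 carries a hydrogen and stands between N1 and C7. In the alkene, C9 carries a methyl group and a methylthio group, and C8 is a methylene end. What must change? Two bonds form: C10-C9 and C3-C8. You can also see that N4-N1 rises to a double bond, N5-C7 rises to a double bond, and C9-C8 drops to a single bond.

The step drawn here, read from left to right, is a Diels-Alder reaction of an azine with an alkene.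

What should this step cost you? The forecaster reasoned that a ring with three nitrogens would pair well with an alkene made nucleophilic by the methylthio group. The forecaster judged the thioether a weaker donor than an amino group, and it expected the two quaternary centres at C10 and C9 to raise the barrier. And the energy of the whole step? The forecaster reasoned that trading two pi bonds for two sigma bonds would release energy. It expected the lost stabilisation of the ring and the tension of the bicycle to pay part of that back, and it concluded that the step would still run downhill.

Now turn to the calculation. The level is ωB97M-V/def2-TZVP//B3LYP-D3(BJ)/def2-SVP in the gas phase and the energies are given in electronic energy, unless something else is named; a barrier is counted from the separated molecules. So how high is the barrier? The calculation finds a barrier in electronic energy above the separated molecules at ωB97M-V/def2-TZVP//B3LYP-D3(BJ)/def2-SVP in the gas phase that comes to 24.4 kcal/mol. The blind forecast of 26.0 kcal/mol for the barrier in electronic energy above the separated molecules at ωB97M-V/def2-TZVP//B3LYP-D3(BJ)/def2-SVP in the gas phase was 1.6 kcal/mol too high, which counts as a hit.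

Is that the only way to quote it? Ask where you start counting. The two partners also meet in a complex, and that starting point carries a barrier in electronic energy above the complex of the two partners at ωB97M-V/def2-TZVP//B3LYP-D3(BJ)/def2-SVP in the gas phase that comes to 30.7 kcal/mol. Counted from the complex of the two partners the barrier in electronic energy at B3LYP-D3(BJ)/def2-SVP in the gas phase is 9.8 kcal/mol higher than counted from the separated molecules. The depth of the complex is no sharp number here: in a double-zeta basis close partners borrow each other's basis functions, and that lowers both the complex and the transition state by a few kcal/mol against the separated molecules.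

Now leave the zero alone and keep the structures. What happens when you change the level? With the saddle point and the minima on both sides kept as optimised at B3LYP-D3(BJ)/def2-SVP, the barrier in electronic energy above the separated molecules in the gas phase comes to 17.4 kcal/mol at B3LYP-D3(BJ)/def2-SVP, 17.9 kcal/mol at B3LYP-D3(BJ)/6-31G(d), 23.8 kcal/mol at M06-2X/def2-TZVP, 21.3 kcal/mol at ωB97X-D/def2-SVP and 24.4 kcal/mol at ωB97M-V/def2-TZVP. Take the changes one at a time, each starting from the level of the geometries. First, going from B3LYP-D3(BJ)/def2-SVP to B3LYP-D3(BJ)/6-31G(d)//B3LYP-D3(BJ)/def2-SVP, in electronic energy in the gas phase, moves the barrier, counted from the separated molecules, by 0.6 kcal/mol, which counts as about the same. Next, going from B3LYP-D3(BJ)/def2-SVP to ωB97X-D/def2-SVP//B3LYP-D3(BJ)/def2-SVP, in electronic energy in the gas phase, raises the barrier, counted from the separated molecules, by 3.9 kcal/mol. Finally, going from B3LYP-D3(BJ)/def2-SVP to M06-2X/def2-TZVP//B3LYP-D3(BJ)/def2-SVP, in electronic energy in the gas phase, raises the barrier, counted from the separated molecules, by 6.4 kcal/mol.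

Where does the step lead you?

The step has a -12.8 kcal/mol reaction energy in electronic energy between the separate, relaxed molecules of the two sides at ωB97M-V/def2-TZVP//B3LYP-D3(BJ)/def2-SVP in the gas phase. The blind forecast of -18.0 kcal/mol for the reaction energy in electronic energy between the separate, relaxed molecules of the two sides at ωB97M-V/def2-TZVP//B3LYP-D3(BJ)/def2-SVP in the gas phase was 5.2 kcal/mol too low. The path has a -6.6 kcal/mol reaction energy in electronic energy between the minima at the two ends of the path at ωB97M-V/def2-TZVP//B3LYP-D3(BJ)/def2-SVP in the gas phase. The path also has a 0.1 kcal/mol reaction energy in electronic energy between the minima at the two ends of the path at B3LYP-D3(BJ)/def2-SVP in the gas phase.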